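`COC(=O)C[C:7]#[N+:5][S-:1].C[CH:6]=[CH2:4]>>COC(=O)C[C:7]1=[N:5][S:1][C@H:6](C)[CH2:4]1`

`COC(=O)C[C:7]#[N+:5][S-:1].c1csc([CH:6]=[CH2:4])c1>>COC(=O)C[C:7]1=[N:5][S:1][C@@H:6](c2cccs2)[CH2:4]1`

Taken from left to right as drawn, the one reaction is a 1,3-dipolar cycloaddition of a nitrile sulfide to an alkene and so is the other.

One single change separates the two drawings: the group on C6 is a methyl group in the methyl member and a 2-thienyl group in the 2-thienyl member. On the left-hand side, both members start from the same nitrile sulfide. Its chain runs C7, N5, S1, with a triple bond between C7 and N5, a formal plus charge on N5 and a formal minus charge on S1. C7 carries a methylene link to the ester group. Beside it stands the alkene, with C4 as its methylene end and C6 as its substituted end. The right-hand side of each member is one molecule, built on a five-membered ring. The ring runs C7, N5, S1, C6, C4 and back to C7. Two bonds form: C7-C4 and S1-C6. C4-C6 drops to a single bond. C7-N5, triple on the left-hand side, is a double bond on the right-hand side. Both formal charges are gone on the right-hand side. The changed group sits directly on C6, an atom whose bonds change. On the left-hand side, C6 is the alkene carbon bearing the group; on the right-hand side, it is the ring carbon bonded to S1 and C4.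

The four reaction energies are electronic energies, computed at B3LYP-D3(BJ)/def2-SVP; two reaction energies within 1.0 kcal/mol of each other are too close to call; otherwise the more negative one is named as the lower; the same structures, those optimised in the gas phase, are used in both media; for both members the reaction energy is taken between the separate, relaxed molecules of the two sides, right-hand side less left-hand side.

Taken in the gas phase, the reaction energy is -49.0 kcal/mol in the methyl member's case and -46.0 kcal/mol in the 2-thienyl member's: the methyl member is lower in reaction energy by 3.0 kcal/mol.

In a conductor-like polarizable continuum model of acetonitrile the methyl member shows a reaction energy of -46.2 kcal/mol, the 2-thienyl member one of -42.7 kcal/mol, so that the methyl member lies 3.5 kcal/mol lower.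

On paper, the 2-thienyl member's reaction forwards and the methyl member's backwards add up to an exchange, whose energy is the 2-thienyl member's reaction energy less the methyl member's.

Between the gas phase and the conductor-like model of acetonitrile the shifts in reaction energy are +2.8 kcal/mol for the methyl member, +3.3 kcal/mol for the 2-thienyl member; the difference was +3.0 kcal/mol and becomes +3.5 kcal/mol: a change of 0.5 kcal/mol.

The count for this class covers 1,131 pairs built from 621 reactions: by size, reaction energies shift by 2.7 kcal/mol in the median and differences change by 0.8 kcal/mol; eight in ten differences change by no more than 1.6 kcal/mol; ranking is possible in the gas phase for 879 pairs: in the conductor-like model of acetonitrile the ranking comes out the same in 811, opposite in 2, too close to call in 66; that count includes this pair.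

If the pair is a new one of this class, take the difference in the conductor-like model of acetonitrile to be its value in the gas phase: within 1.6 kcal/mol of that value eight times out of ten; of the 879 ranked pairs the ranking survives in 811; the 0.8 kcal/mol of a difference compares with 2.7 kcal/mol for a reaction energy on its own: at least double; the counts compare one setting with the other and give no verdict on the continuum model.

In this pair the difference changes by 0.5 kcal/mol, within the rule's 1.6 kcal/mol; the ranking is the same both times: the methyl member lies lower in the gas phase and in the conductor-like model of acetonitrile.

How often such an estimate holds was counted on some computed cases of the class; for further cases it may hold less often.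

The gas-phase reaction energies are better taken from ωB97M-V/def2-TZVP, which on the same geometries gives -55.9 kcal/mol for the methyl member and -53.1 kcal/mol for the 2-thienyl member.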